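In `[CH:4]#[N+:1][NH-:6].Clc1ccccc1C[C:9]#[CH:7]>>Clc1ccccc1C[c:9]1[nH:6][n:1][cH:4][cH:7]1`, hydrogen is the sole substituent on the carbon and nitrogen ends of the first molecule: C4 bears one hydrogen and N6 bears one hydrogen. That molecule is a chain of three heavy atoms, in which C4 is triple-bonded to N1, N1 carries a formal positive charge, and N1 is singly bonded to N6, which carries a formal negative charge. The second molecule has a benzene ring with a chlorine atom on one carbon and a methylene group on the neighbouring carbon. The methylene group links the ring to C9, and C9 is triple-bonded to C7, the end of the chain, which bears one hydrogen. The two molecules join end to end: C4-C7 forms between the carbon end of the first molecule and the terminal carbon, and N6-C9 forms between its nitrogen end and the substituted carbon. C4-N1 and C7-C9, drawn as triple bonds in the reactants, become ring bonds. The product holds a new five-membered ring of three carbon atoms and two adjacent nitrogen atoms. There C4 and C7 each bear a hydrogen, N6 bears a hydrogen, and C9 bears the methylene group. Of this reaction's class 30 reactions are computed by us and summarised on a card (the numbers of one class's reactions, counted together); each is, as drawn, a 1,3-dipolar cycloaddition of a nitrile imine to an alkyne; all of them pair a nitrile imine with a terminal alkyne; where a reaction has more than one path, the card counts the one that bonds the substituted carbon of the alkyne to the nitrogen end of the dipole. A barrier counts from the separated molecules; all energies are electronic, at ωB97M-V/def2-TZVP//B3LYP-D3(BJ)/def2-SVP in the gas phase. Eight of ten barriers of the card lie between 1.4 kcal/mol and 8.8 kcal/mol; the median is 6.0 kcal/mol. Estimating each member by the median of all the others gives a mean absolute error of 2.5 kcal/mol, and 47% of the members come out within two kcal/mol. The card's estimate for this reaction, made without it, comes to 6.0 kcal/mol. This reaction's barrier from the calculation itself is 9.9 kcal/mol. Of the card's barriers eight in ten fill a range, and this one lies over its upper end. The estimate stands 3.9 kcal/mol too low, which is larger than the 2.5 kcal/mol that the card errs by on the mean. At the saddle point, the card has C4-C7 between 2.24 Å and 2.35 Å in eight of ten reactions and estimates 2.29 Å; calculated: 2.31 Å; the card has N6-C9 between 2.45 Å and 2.70 Å in eight of ten reactions and estimates 2.62 Å; calculated: 2.46 Å.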